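`FC(F)(F)c1cccc([C:6]2([C:7](=[O:5])[N-:8][Br:9])CC2)c1`

As drawn, the carbonyl carbon C7 has three neighbours: O5, N8 and the ring carbon C6. N8 bears the formal negative charge and holds Br9. C6 belongs to a three-membered carbon ring and also carries a benzene ring, which has a trifluoromethyl group in the meta position.

The step is written `FC(F)(F)c1cccc([C:6]2([C:7](=[O:5])[N-:8][Br:9])CC2)c1>>FC(F)(F)c1cccc([C:6]2([N:8]=[C:7]=[O:5])CC2)c1.[Br-:9]`.

The step drawn here, read from left to right, is a Hofmann rearrangement of an N-haloamide anion to an isocyanate and a halide ion.

Comparing the two sides, C6-N8 forms, while C6-C7 and N8-Br9 break. C7-N8 rises to a double bond. The ring carbon thus moves from carbon to nitrogen, and the bromine departs as a bromide ion.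

How high is the saddle point that connects these two ends? And once one height is in hand, how far does it move when the kind of energy changes? One saddle point can carry several barriers, all of them correct, and each needs its terms spelled out.

The terms of this discussion come first: the level is ωB97M-V/def2-TZVP//B3LYP-D3(BJ)/ma-def2-SVP (with p functions on hydrogen) in a conductor-like polarizable continuum model of water, the energies are given in electronic energy and a barrier is counted from the minimum at the reactant end of the path, unless something else is named; the geometries were optimised in that medium too. On that footing, the step has a barrier of 18.4 kcal/mol at ωB97M-V/def2-TZVP//B3LYP-D3(BJ)/ma-def2-SVP (with p functions on hydrogen) in a conductor-like polarizable continuum model of water, in electronic energy, above the minimum at the reactant end of the path. This bare figure is the starting point for the ladder of energies that comes next.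

Zero-point energy is the vibrational energy that a molecule retains even in its lowest vibrational state. Including this term, the calculation arrives at a barrier of 16.8 kcal/mol at ωB97M-V/def2-TZVP//B3LYP-D3(BJ)/ma-def2-SVP (with p functions on hydrogen) in a conductor-like polarizable continuum model of water, in electronic energy with zero-point energy, above the minimum at the reactant end of the path. Seen as a correction on the geometry level, going from electronic energy to electronic energy with zero-point energy at B3LYP-D3(BJ)/ma-def2-SVP (with p functions on hydrogen) in a conductor-like polarizable continuum model of water lowers the barrier, counted from the minimum at the reactant end of the path, by 1.6 kcal/mol.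

Enthalpy is the next rung, and there the saddle point carries a barrier of 17.0 kcal/mol at ωB97M-V/def2-TZVP//B3LYP-D3(BJ)/ma-def2-SVP (with p functions on hydrogen) in a conductor-like polarizable continuum model of water, in enthalpy, above the minimum at the reactant end of the path. Taken as a correction, going from electronic energy to enthalpy at B3LYP-D3(BJ)/ma-def2-SVP (with p functions on hydrogen) in a conductor-like polarizable continuum model of water lowers the barrier, counted from the minimum at the reactant end of the path, by 1.4 kcal/mol.

Free energy comes next, and the harmonic treatment places the step at a barrier of 16.7 kcal/mol at ωB97M-V/def2-TZVP//B3LYP-D3(BJ)/ma-def2-SVP (with p functions on hydrogen) in a conductor-like polarizable continuum model of water, in free energy (harmonic, 1 atm), above the minimum at the reactant end of the path. As a shift, going from electronic energy to free energy (harmonic, 1 atm) at B3LYP-D3(BJ)/ma-def2-SVP (with p functions on hydrogen) in a conductor-like polarizable continuum model of water lowers the barrier, counted from the minimum at the reactant end of the path, by 1.7 kcal/mol.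

The treatment of the low modes is a further choice, and with it the step has a barrier of 16.6 kcal/mol at ωB97M-V/def2-TZVP//B3LYP-D3(BJ)/ma-def2-SVP (with p functions on hydrogen) in a conductor-like polarizable continuum model of water, in free energy (low modes after Grimme, 1 atm), above the minimum at the reactant end of the path. The matching correction is that going from electronic energy to free energy (low modes after Grimme, 1 atm) at B3LYP-D3(BJ)/ma-def2-SVP (with p functions on hydrogen) in a conductor-like polarizable continuum model of water lowers the barrier, counted from the minimum at the reactant end of the path, by 1.8 kcal/mol.

The standard state is the remaining choice, and it applies to both treatments of the vibrations. For the harmonic case, the calculation yields a barrier of 16.7 kcal/mol at ωB97M-V/def2-TZVP//B3LYP-D3(BJ)/ma-def2-SVP (with p functions on hydrogen) in a conductor-like polarizable continuum model of water, in free energy (harmonic, 1 M), above the minimum at the reactant end of the path. For the low-mode case, the step shows a barrier of 16.6 kcal/mol at ωB97M-V/def2-TZVP//B3LYP-D3(BJ)/ma-def2-SVP (with p functions on hydrogen) in a conductor-like polarizable continuum model of water, in free energy (low modes after Grimme, 1 M), above the minimum at the reactant end of the path.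

Where does the step lead?

The path has a reaction energy of -41.8 kcal/mol at B3LYP-D3(BJ)/ma-def2-SVP (with p functions on hydrogen) in a conductor-like polarizable continuum model of water, in electronic energy, between the minima at the two ends of the path.

The same path has a reaction energy of -39.0 kcal/mol at ωB97M-V/def2-TZVP//B3LYP-D3(BJ)/ma-def2-SVP (with p functions on hydrogen) in a conductor-like polarizable continuum model of water, in electronic energy, between the minima at the two ends of the path.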